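In the labelled reaction `FC(F)(F)/[N:8]=[CH:9]/[C:7]1=[C:6]([CH3:2])CCC1>>FC(F)(F)[NH:8]/[CH:9]=[C:7]1/CCC[C:6]1=[CH2:2]`, the reactant is built on a five-membered carbocycle with one ring double bond, C6-C7, and three ring methylene groups. C6 bears a methyl group, whose carbon C2 carries H2 and two further hydrogens. C7 bears the imine carbon C9, which has one hydrogen and a double bond to N8. N8 bears a trifluoromethyl group and has no hydrogen. The step drawn here, read from left to right, is a [1,5] sigmatropic shift of hydrogen from a methyl group, cis to the imine carbon and facing the lone pair of nitrogen, to the nitrogen of a 1-azadiene, giving a dienamine. As drawn, the atoms C2, C6, C7, C9 and N8 form a chain of alternating bonds: C2-C6 single, C6-C7 double, C7-C9 single, C9-N8 double. Across the step the C2-H2 bond breaks and the N8-H2 bond forms. C2-C6 rises to a double bond, C6-C7 drops to a single bond, C7-C9 rises to a double bond and C9-N8 drops to a single bond. New in the product is a secondary amine nitrogen, N8, which bears the former H2, the trifluoromethyl group and C9; C2 is now a methylene end on the ring, and C7 is joined to C9 by a double bond outside the ring. The two barriers are taken from the reactant at its lowest located minimum; one level serves throughout, B3LYP-D3(BJ)/def2-SVP, for geometries and harmonic frequencies too; free energies are for an ideal gas at 1 atm, 298.15 K; in this class one molecule passes through the saddle point. Zero-point energy, thermal enthalpy and entropy all change on the way up; the first two changes, and minus the temperature times the third, make the electronic barrier a free energy of activation. On this step a correction of -2.2 kcal/mol links the electronic barrier, 30.2 kcal/mol, to the barrier in free energy, 28.0 kcal/mol. 193 steps counted for the class: a median correction of -1.8 kcal/mol, four in five between -2.2 kcal/mol and -1.2 kcal/mol; this step's correction lies at the lower end of that range. For a further step of the class: its electronic barrier less 1.8 kcal/mol, margin 0.6 kcal/mol: enough in at least four of five counted steps. Applied here the rule yields 28.4 kcal/mol, the calculation 28.0 kcal/mol; that leaves 0.4 kcal/mol, which is inside the margin.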